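Which groups sit on or next to the reacting atoms of `C[N+:6](=[CH2:5])[N-:2]C(=O)C(F)(F)F.c1cc([C:4]#[CH:1])ccn1>>C[N:6]1[CH2:5][CH:1]=[C:4](c2ccncc2)[N:2]1C(=O)C(F)(F)F`?

As drawn, from left to right, this step is a 1,3-dipolar cycloaddition of an azomethine imine to an alkyne.

What does the first molecule carry? Its reacting chain runs C5, N6, N2. C5 is a methylene end, doubly bonded to N6. N6 bears a methyl group and the formal positive charge. N2 bears the formal negative charge and a carbonyl group, whose carbon carries a trifluoromethyl group.

And the second molecule? Its triple bond joins C1 and C4. C1 is the terminal carbon and bears one hydrogen. C4 bears a pyridine ring, attached at the ring carbon opposite the ring nitrogen.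

Which atoms pair up? Two bonds form. C5-C1 joins the methylene end to the terminal alkyne carbon. N2-C4 joins the anionic nitrogen to the alkyne carbon that bears the pyridine ring. C5-N6 drops to a single bond, and C1-C4 drops from a triple to a double bond.

What is new in the product? It holds a new five-membered ring, closed by the two new bonds, and the formal charges are gone. C5 is now a ring methylene group bonded to N6 and C1. C1, with its hydrogen, and C4, with the pyridine ring, make up the double bond of the ring. N2 now bears the carbonyl group, C4 and N6.

Measured from the separated molecules, the two barriers share one level, B3LYP-D3(BJ)/def2-SVP in the gas phase, which also gave geometries and harmonic frequencies; in this class two molecules meet at the saddle point. A barrier with zero-point energy is the electronic barrier plus the change in the energy that vibrations retain at absolute zero. This step's barrier: 2.8 kcal/mol in electronic energy, 3.4 kcal/mol with zero-point energy; the correction is +0.6 kcal/mol. +1.0 kcal/mol is the median correction over 65 of the class's steps, and +0.7 kcal/mol to +1.2 kcal/mol holds four in five of them; the step told here lies under that range. With only the electronic barrier of a further step in hand: add 1.0 kcal/mol, keep 0.3 kcal/mol as margin; at least four of five counted steps lay inside. Checked on this step itself: 3.8 kcal/mol from the rule, 3.4 kcal/mol from the calculation, a distance of 0.4 kcal/mol, outside the margin. On the same geometries the more reliable ωB97M-V/def2-TZVP gives this step an electronic barrier of 10.7 kcal/mol.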